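What is on the page? The reaction as drawn is `O=[N+]([O-])c1ccc([C@@H](Cc2ccc3ccccc3n2)[OH:2])cc1.CC(C)[C:1](=O)[n+:5]1ccc(N2CCCC2)cc1.CC(C)C(=O)[O-:9]>>CC(C)[C:1](=O)[O:2][C@H](Cc1ccc2ccccc2n1)c1ccc([N+](=O)[O-])cc1.CC(C)C(=O)[OH:9].c1c[n:5]ccc1N1CCCC1`. The substrate carries a hydroxyl group, O2-H2, on a carbon that also bears a nitrophenyl ring and a methylene group joined to a quinoline ring. In the isobutyryl pyrrolidinopyridinium, the acyl carbon C1 sits on the positively charged ring nitrogen N5, and a pyrrolidine ring stands on the same pyridinium ring. The isobutyrate carries its negative charge on O9. On the right, C1 is bonded to O2 in an ester, the former H2 sits on O9 in the acid, and N5 is a neutral ring nitrogen. So O2-C1 forms, H2-O9 forms, C1-N5 breaks and O2-H2 breaks. As drawn, the step is an acyl transfer from an acyl pyridinium ion to an alcohol, with a carboxylate taking the proton.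

The forecaster was shown the drawings, the changing bonds, the method and what was asked, but no number. What should the barrier be? In the gas phase the reactants were expected to lie as a tightly bound ion pair, and part of that stabilisation should be given up as charge is neutralised. The forecaster reasoned that the loss of charge would also help, because the carboxylate would gain a proton while the cation would gain a donor. The pyrrolidino group was expected to calm the electrophile somewhat. The isopropyl group and the secondary benzylic alcohol should make C1 harder to reach. The nitrophenyl ring was expected to make O2 a weaker nucleophile and its proton more acidic. The forecaster judged these effects together and named a figure for the barrier.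

What about the saddle point? The forecaster reasoned that a neutral alcohol oxygen would be a poor nucleophile until substantially deprotonated, so the proton should have moved considerably. The forecaster thought that proton transfer would become favourable only once the new carbon-oxygen bond was developing. It expected O2-C1 to remain long against a finished bond and O2-H2 to be stretched beyond its normal length.

Now the calculation. A neural network potential named OrbMol v2 provided both geometries and energies. The potential was fitted to ωB97M-V with def2-TZVPD. Each electronic energy includes a correction from a small network trained on like steps at the potential's target DFT level. Throughout, the zero is the reactant-side minimum, in gas-phase electronic energy; in that minimum the molecules lie together as a single complex. What separates the two sides in energy? The step has a -16.3 kcal/mol reaction energy, from start to end of the path, the products staying together as one complex. And how high is the climb? The computation shows a barrier that comes to 3.9 kcal/mol. The blind guess of 13.0 kcal/mol for the barrier lay 9.1 kcal/mol too high. Only one starting arrangement and conformer of the partners was followed.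

Which lengths describe the two sides? The reactants have a C1-N5 distance of 1.48 Å at the reactant end of the path and an O2-H2 distance of 1.01 Å at the reactant end of the path. The products have O2-C1 of length 1.37 Å in the path's last minimum and an H2-O9 distance of 0.98 Å in the path's last minimum.

What has to be known next is the saddle point itself. The bond orders are Wiberg's, by GFN2-xTB. Take the bond to the carboxylate oxygen and the bond to the ring nitrogen: the optimised structure shows H2-O9 at 1.14 Å at the saddle point and a C1-N5 distance of 1.52 Å in the transition structure. Their bond orders are given by H2-O9 with a bond order of 0.52 and C1-N5 with a bond order of 0.85. For the ester link, the saddle point has O2-C1 with a bond order of 0.23 and an O2-C1 distance of 2.12 Å in the transition state. The forecast of 1.75 Å for O2-C1 turned out 0.37 Å too short. And the hydroxyl bond? Here the computed structure has O2-H2 with a bond order of 0.30 and an O2-H2 distance of 1.29 Å in the transition structure. The forecast of 1.17 Å for O2-H2 turned out 0.12 Å too short. Zero-point energy is not part of the electronic energies, while a hydrogen moves in this step. The path ends with the pyridine off the carbon, and a shallow adduct in between cannot be ruled out at the reference level.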